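Let us put the step on the board, with every reacting atom labelled: `CO[c:4]1[cH:3][cH:2]o[cH:8]1.Clc1ccc(C[CH:5]=[O:6])cc1>>CO[C:4]1=[CH:3][C@H:2]2O[C@@H:8]1[C@H:5](Cc1ccc(Cl)cc1)[O:6]2`. Start with the left-hand molecule, `CO[c:4]1[cH:3][cH:2]o[cH:8]1`, a five-membered ring with one oxygen. A methoxy group sits on C4. Its neighbour C8 bears a hydrogen and is bonded to the ring oxygen. C2 is also bonded to that ring oxygen, and it is linked to C4 through C3. The partner, `[O:6]=[CH:5]Cc1ccc(Cl)cc1`, ends in a carbonyl group: C5 carries a hydrogen, the double-bonded O6 and a methylene bearing a chlorophenyl ring.

Now we cross the arrow. Two bonds form: C8-C5 forms between a ring carbon and the carbonyl carbon, and C2-O6 forms between the other ring carbon and the carbonyl oxygen. C5-O6 drops to a single bond, C8-C4 and C3-C2 each drop to a single bond, and C4-C3 rises to a double bond. The product is `CO[C:4]1=[CH:3][C@@H:2]2[O:6][C@@H:5](Cc3ccc(Cl)cc3)[C@H:8]1O2`, a bridged bicycle in which the ring oxygen spans C2 and C8. As drawn, from left to right, this step is a hetero-Diels-Alder reaction of a diene with a heterodienophile.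

In the calculation the saddle point is exo, and the reacting atoms there form a ring of six atoms. This saddle point and the minima on both sides are optimised at B3LYP-D3(BJ)/def2-SVP, and each other level is a single point on those geometries. Two questions go on the board. How high is the barrier of this step? And what number does each level give for it?

Here the level is B3LYP-D3(BJ)/def2-SVP in the gas phase, energies are told in electronic energy and a barrier is measured from the separated molecules, save where something else is named. For this step, the optimisation level itself yields a barrier of 16.6 kcal/mol at B3LYP-D3(BJ)/def2-SVP in the gas phase, in electronic energy, above the separated molecules. Next on the board, the step carries a barrier of 23.5 kcal/mol at B3LYP/6-31G(d)//B3LYP-D3(BJ)/def2-SVP in the gas phase, in electronic energy, above the separated molecules. Beneath that we write a barrier of 18.0 kcal/mol at M06-2X/6-311+G(d,p)//B3LYP-D3(BJ)/def2-SVP in the gas phase, in electronic energy, above the separated molecules. Another line holds a barrier of 14.7 kcal/mol at PBE0-D3(BJ)/def2-TZVP//B3LYP-D3(BJ)/def2-SVP in the gas phase, in electronic energy, above the separated molecules. The last entry is a barrier of 17.0 kcal/mol at ωB97X-D/def2-SVP//B3LYP-D3(BJ)/def2-SVP in the gas phase, in electronic energy, above the separated molecules.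

What separates the two sides of the arrow at each level? For the reactants and the product the calculation gives a reaction energy of -1.6 kcal/mol at B3LYP-D3(BJ)/def2-SVP in the gas phase, in electronic energy, between the separate, relaxed molecules of the two sides. We write down a reaction energy of 2.8 kcal/mol at B3LYP/6-31G(d)//B3LYP-D3(BJ)/def2-SVP in the gas phase, in electronic energy, between the separate, relaxed molecules of the two sides beneath it. Next to that goes a reaction energy of -5.8 kcal/mol at M06-2X/6-311+G(d,p)//B3LYP-D3(BJ)/def2-SVP in the gas phase, in electronic energy, between the separate, relaxed molecules of the two sides. Then comes a reaction energy of -7.0 kcal/mol at PBE0-D3(BJ)/def2-TZVP//B3LYP-D3(BJ)/def2-SVP in the gas phase, in electronic energy, between the separate, relaxed molecules of the two sides. The column closes with a reaction energy of -6.4 kcal/mol at ωB97X-D/def2-SVP//B3LYP-D3(BJ)/def2-SVP in the gas phase, in electronic energy, between the separate, relaxed molecules of the two sides.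

Now we set each barrier beside the one at the level where the geometries were optimised, taking the levels in the same order. From B3LYP-D3(BJ)/def2-SVP to B3LYP/6-31G(d)//B3LYP-D3(BJ)/def2-SVP the barrier, counted from the separated molecules, rises by 6.9 kcal/mol; both barriers are in electronic energy in the gas phase. On the next line, from B3LYP-D3(BJ)/def2-SVP to M06-2X/6-311+G(d,p)//B3LYP-D3(BJ)/def2-SVP the barrier, counted from the separated molecules, rises by 1.4 kcal/mol; both barriers are in electronic energy in the gas phase. On the line beneath, from B3LYP-D3(BJ)/def2-SVP to PBE0-D3(BJ)/def2-TZVP//B3LYP-D3(BJ)/def2-SVP the barrier, counted from the separated molecules, falls by 1.9 kcal/mol; both barriers are in electronic energy in the gas phase. And on the closing line, from B3LYP-D3(BJ)/def2-SVP to ωB97X-D/def2-SVP//B3LYP-D3(BJ)/def2-SVP the barrier, counted from the separated molecules, moves by 0.4 kcal/mol: the two values count as about the same; both barriers are in electronic energy in the gas phase.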